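Which bonds change when this ylide meets this alkyne, and what barrier does the step have?

Start with the groups in the drawing, `C/[N+:7]([CH2-:9])=[CH:4]/[C:1](C)=[O:6].Cl[C:8]#[CH:3]>>C[N:7]1[CH2:9][C:8](Cl)=[CH:3][C@H:4]1[C:1](C)=[O:6]`: an acetyl group and a hydrogen sit on C4 of the ylide, a methyl group sits on N7, and a chlorine sits on C8 of the alkyne, whose other end, C3, carries a hydrogen. The step drawn here, read from left to right, is a 1,3-dipolar cycloaddition of an azomethine ylide to an alkyne.

The three-atom unit of the ylide runs C4, N7, C9: N7 carries the formal positive charge, C9 is a methylene end with the formal negative charge, and C4 is double-bonded to N7. The alkyne offers its triple bond C3-C8. Two bonds form: C4-C3 joins the acetyl-bearing carbon to the hydrogen-bearing end of the alkyne, and C9-C8 joins the methylene end to the chlorine-bearing carbon. The triple bond C3-C8 becomes a double bond, and the carbon-nitrogen double bond of the ylide becomes a single bond. New in the product is a five-membered ring containing N7, with no formal charges left; C4 is now a stereocentre bearing the acetyl group and a hydrogen, and C8 bears the chlorine at the ring's double bond.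

Both barriers start from the separated molecules; B3LYP-D3(BJ)/def2-SVP, gas phase, is the level of geometries, harmonic frequencies and energies alike; in this class two molecules meet at the saddle point. The zero-point energy is the vibrational energy left at absolute zero; the saddle point's share less the starting point's is added to the electronic barrier. This step has an electronic barrier of 2.8 kcal/mol; with zero-point energy it stands at 3.5 kcal/mol: a correction of +0.7 kcal/mol. In the 209 steps counted for this class the median correction is +1.2 kcal/mol, four in five from +0.7 kcal/mol to +1.6 kcal/mol; this step's correction lies at the lower end of that range. A margin of 0.5 kcal/mol around the electronic barrier plus 1.2 kcal/mol took in at least four in five of these steps: keep it for a further step. This step's own sum, 4.0 kcal/mol, misses the computed 3.5 kcal/mol by 0.5 kcal/mol: inside the margin.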